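In `C=[C:8](C)[C@@H:6](N)[C:2](=O)[NH2:4]>>N[CH:6]=[C:2]=O.C=[C:8](C)[NH2:4]`, which bonds change, what does each molecule look like, and how far does the barrier of this step move between two kinds of calculation?

C8-N4 has to be made, and C6-C8 and C2-N4 have to be broken. The class of this step gathers steps that start from one molecule, drawn from two public data sets and recomputed alike, in each of which, as here, a carbon-nitrogen bond forms, a carbon-carbon bond breaks, a carbon-nitrogen bond breaks and a carbon-carbon single bond becomes a double bond. The class takes in which changing bonds share an atom and leaves out all else in a structure; in size the members go up to 10 non-hydrogen atoms.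

The reactant `C=[C:8](C)[C@@H:6](N)[C:2](=O)[NH2:4]` is a primary amide. Its carbonyl carbon C2 bears the oxygen and the amide nitrogen N4, which carries two hydrogens, and C2 is joined to C6. C6 is a stereocentre: beside C2 it carries a hydrogen, an amino group and C8. C8 is an alkene carbon, bearing a methyl group and a double bond to a methylene end. At the saddle point the reacting atoms C2, C6, C8 and N4 form a ring of four atoms. The step gives two molecules. The first, `N[CH:6]=[C:2]=O`, is a ketene: C6-C2 rises to a double bond, so that C2 now bears two double bonds, one to C6 and one to oxygen, and C6 bears its hydrogen and its amino group. The second, `C=[C:8](C)[NH2:4]`, is an enamine, in which the alkene carbon C8 now bears N4 as an amino group.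

Gas phase, electronic energies, barriers from the minimum at the reactant end of the path; the geometries come from B3LYP-D3(BJ)/def2-SVP. At M06-2X/def2-TZVP this step's barrier is 94.7 kcal/mol, at ωB97M-V/def2-TZVP 95.5 kcal/mol: a move by +0.8 kcal/mol. That move has a median of +0.1 kcal/mol in its class (419 steps computed alike) and runs from -1.2 kcal/mol to +1.2 kcal/mol in eight of ten: this step lies inside that span. The class's median move is small, +0.1 kcal/mol, so it is the allowance that counts; for a next step computed alike expect the barrier at ωB97M-V/def2-TZVP within 1.3 kcal/mol of its barrier at M06-2X/def2-TZVP plus the class's median: in the class itself that held for eight of ten or more of the steps. This step itself: 94.7 kcal/mol at M06-2X/def2-TZVP against 95.5 kcal/mol at ωB97M-V/def2-TZVP, 0.8 kcal/mol apart; with the median added 94.8 kcal/mol, 0.7 kcal/mol apart: within the allowance. This step is itself among the 419 steps counted.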